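The reactant `C=[C:3](C)[O:7][C:9](=O)[NH2:4]` is a carbamate whose ester oxygen O7 is bonded to the vinylic carbon C3. C3 also bears a methyl group and a terminal methylene group joined to it by a double bond. O7 is bonded in turn to the carbonyl carbon C9, and C9 bears the amino nitrogen N4. The products are `C=[C:3](C)[NH2:4]` and `O=[C:9]=[O:7]`. Setting the two sides against each other, C3-N4 forms, C3-O7 breaks and C9-N4 breaks. The four atoms C3, O7, C9 and N4 make up a four-membered ring at the transition state.

What would one expect from the structures alone? The forecaster reasoned that a four-centre shift should be costly, since overlap at a vinylic carbon would be poor. It reasoned that the carbon-oxygen bond would have to break with scant assistance. The forecaster thought that release of carbon dioxide should ease the climb somewhat. The forecaster pictured an arrangement resembling an ion pair, with positive character expected on the vinylic carbon and negative character expected on oxygen. The forecaster judged the ester oxygen to be a good leaving group, so that the breaking bond should be well stretched. The new bond to nitrogen was expected to be only partly made and somewhat longer than the breaking one. By share of bond-order change, the forecaster expected the breaking bond to be further along than the forming one.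

The energies are electronic energies at B3LYP-D3/TZVP in the gas phase, each side as the set optimised it, each molecule on its own: the energies and the saddle point come from the RGD1 data set, which assigned the saddle point to this reaction with a trained classifier and reports no path followed from it at a DFT level. Ours are the bond orders (Wiberg, IAO basis) and the IAO charges, at B3LYP-D3(BJ)/def2-SVP on the set's geometries.

For the geometry of the ring, the calculation gives C3-N4 at 1.87 Å and C3-O7 at 1.83 Å and C9-N4 at 1.51 Å at the transition state. On the forming bond: the forecast of 2.05 Å for C3-N4 is 0.18 Å longer than the calculated value. On the breaking bond to oxygen: the forecast of 1.95 Å for C3-O7 is 0.12 Å longer than the calculated value and counts as a hit.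

How far has each bond come? On the two bonds at C3: C3-N4 stands at 44% of its change in bond order, and C3-O7 stands at 51% of its change in bond order. On their comparison: the blind forecast that C3-O7 would be further along than C3-N4 at the transition state has the numbers leaning in its favour: they put C3-O7 ahead, though not by enough on every measure for a firm call. For the third bond, C9-N4 stands at 30% of its change in bond order at the transition state. On the bond orders around the departing fragment: the bond order of C9-N4 at the transition state, 0.83, is larger than that of C3-O7, 0.47. As to where the transition state lies between the two sides, the saddle point is central.

Does the charge distribution show the polarity at issue? The calculation gives 0.26 e on C3 at the transition state and -0.43 e on O7.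

How high is the climb? The calculation gives a barrier above the reactant that comes to 61.3 kcal/mol. On this height: the blind forecast of 48.0 kcal/mol for the barrier lies 13.3 kcal/mol under the calculated value. The comparison of the two sides comes out as a -7.3 kcal/mol reaction energy. For the back reaction the calculation gives a reverse barrier above the separate products that comes to 68.7 kcal/mol.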